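Notes to self on the amide shift in `C/C(O)=C(\N)C(N)=O`, labelled `C/[C:5](O)=[C:4](\N)[C:8](=[O:6])[NH2:3]`.

Start with what sits where. C5 carries a methyl group and a hydroxyl group and is doubly bonded to C4. C4 carries an amino group and the carboxamide carbon C8. C8 is doubly bonded to O6 and holds the amide nitrogen N3. In the product `C[C@:5](O)([C:4](N)=[C:8]=[O:6])[NH2:3]` N3 has left C8 and sits on C5, which now has four single bonds: to methyl, hydroxyl, N3 and C4.

So the bookkeeping goes like this. C5-N3 forms. C8-N3 breaks. C4-C5 drops to a single bond. C8-C4 rises to a double bond. That leaves C8 with two double bonds, one to C4 and one to O6, and no other neighbour. The amino group on C4 and the substituents on C5 ride along unchanged.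

The atoms that have to be in play are N3, C8, C4 and C5. At the saddle point the reacting atoms form a ring of four atoms. The geometries, the saddle point's and those of the two minima, were optimised at B3LYP-D3(BJ)/def2-SVP in the gas phase; the other levels are single points on them.

Questions I want answered here. How high is the climb to that saddle point? How much does the number move when the dispersion term is left out of the functional? How much does it move with another functional and basis set?

Convention before any number: energies are given in electronic energy at B3LYP-D3(BJ)/def2-SVP in the gas phase, unless something else is named, and a barrier is counted from the minimum at the reactant end of the path.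

For the barrier, the calculation gives the following spread: on the geometries optimised at B3LYP-D3(BJ)/def2-SVP, the saddle point's and those of the minima on both sides, the barrier in electronic energy above the minimum at the reactant end of the path in the gas phase comes to 59.3 kcal/mol at B3LYP/def2-SVP, 58.1 kcal/mol at ωB97M-V/def2-TZVP and 59.1 kcal/mol at B3LYP-D3(BJ)/def2-SVP.

The reaction energies go in the same order of levels. At the geometry's own level the calculation gives a reaction energy of 33.2 kcal/mol in electronic energy between the minima at the two ends of the path at B3LYP-D3(BJ)/def2-SVP in the gas phase. Leaving the dispersion term out, it gives a reaction energy of 33.6 kcal/mol in electronic energy between the minima at the two ends of the path at B3LYP/def2-SVP//B3LYP-D3(BJ)/def2-SVP in the gas phase. With the other functional it gives a reaction energy of 28.8 kcal/mol in electronic energy between the minima at the two ends of the path at ωB97M-V/def2-TZVP//B3LYP-D3(BJ)/def2-SVP in the gas phase.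

Now the shifts of the barrier against the geometry's own level. On the dispersion term, at B3LYP-D3(BJ)/def2-SVP, in electronic energy, the D3(BJ) dispersion term moves the barrier, counted from the minimum at the reactant end of the path, by 0.3 kcal/mol, which counts as about the same. As for the change of functional and basis set, going from B3LYP-D3(BJ)/def2-SVP to ωB97M-V/def2-TZVP//B3LYP-D3(BJ)/def2-SVP, in electronic energy in the gas phase, moves the barrier, counted from the minimum at the reactant end of the path, by 0.9 kcal/mol, which counts as about the same.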